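First look at the drawing, `C[C:6](C)=[S+:4][O-:8].C[C:9]#[C:3]c1ncco1>>C[C:6]1(C)[S:4][O:8][C:9](C)=[C:3]1c1ncco1`, and at what sits on the reacting atoms. C6 carries two methyl groups and a double bond to S4. S4 carries the formal positive charge and O8 the formal negative charge. On the alkyne, C9 bears a methyl group, and C3 bears the oxazole ring through the ring carbon between its nitrogen and oxygen.

As drawn, from left to right, this step is a 1,3-dipolar cycloaddition of a sulfine (a thiocarbonyl oxide) to an alkyne.

Two bonds form, C6-C3 and O8-C9. C6-S4 drops to a single bond and C3-C9 drops to a double bond. C6, S4, O8, C9 and C3 end up in a five-membered ring.

Now the forecast, for later comparison. The forecaster reasoned that the sulfine would be a reluctant dipole with a fairly stable sulfur-oxygen unit and a carbon end held back by its two methyl groups. It expected the two methyl groups on C6 to meet the oxazole ring on C3 head-on and to add cost at the transition state. The forecaster thought the oxazole would help by conjugating with the alkyne and lowering its unoccupied orbital. The stiffness of an alkyne should add a distortion cost as well. For the overall energy, the forecaster expected a clearly exothermic step from trading one alkyne pi bond and the weak carbon-sulfur pi bond for two new sigma bonds. The new ring alkene should keep its conjugation with the oxazole. The loss of the dipole's stabilization should temper that release, and the gem-dimethyl carbon beside the oxazole-bearing carbon should temper it further.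

How high is the saddle point, then? Unless something else is named, an energy here is an electronic energy at ωB97M-V/def2-TZVP on geometries from B3LYP-D3(BJ)/def2-SVP in the gas phase, and a barrier is counted from the complex of the two partners. The calculation gives a 28.0 kcal/mol barrier in electronic energy above the complex of the two partners at ωB97M-V/def2-TZVP//B3LYP-D3(BJ)/def2-SVP in the gas phase. The blind forecast of 22.0 kcal/mol for the barrier in electronic energy above the complex of the two partners at ωB97M-V/def2-TZVP//B3LYP-D3(BJ)/def2-SVP in the gas phase came out 6.0 kcal/mol too low.

Remember that this is only one way of quoting the same saddle point, so next I go through the kinds of energy. Next on the ladder comes a 28.2 kcal/mol barrier in electronic energy with zero-point energy above the complex of the two partners at ωB97M-V/def2-TZVP//B3LYP-D3(BJ)/def2-SVP in the gas phase. For enthalpy the figure is a 27.1 kcal/mol barrier in enthalpy above the complex of the two partners at ωB97M-V/def2-TZVP//B3LYP-D3(BJ)/def2-SVP in the gas phase. What enters a rate is the activation quantity with heat and entropy terms both counted in, taken between the saddle point and its start. The first such figure is a 31.1 kcal/mol barrier in free energy (harmonic, 1 atm) above the complex of the two partners at ωB97M-V/def2-TZVP//B3LYP-D3(BJ)/def2-SVP in the gas phase. Treating the low modes differently gives a 29.9 kcal/mol barrier in free energy (low modes after Grimme, 1 atm) above the complex of the two partners at ωB97M-V/def2-TZVP//B3LYP-D3(BJ)/def2-SVP in the gas phase. Switching the standard state gives a 31.1 kcal/mol barrier in free energy (harmonic, 1 M) above the complex of the two partners at ωB97M-V/def2-TZVP//B3LYP-D3(BJ)/def2-SVP in the gas phase. The same switch with the treated low modes gives a 29.9 kcal/mol barrier in free energy (low modes after Grimme, 1 M) above the complex of the two partners at ωB97M-V/def2-TZVP//B3LYP-D3(BJ)/def2-SVP in the gas phase.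

The other thing to vary is the method, with the structures kept fixed. On the geometries optimised at B3LYP-D3(BJ)/def2-SVP, the saddle point's and those of the minima on both sides, the barrier in electronic energy above the complex of the two partners in the gas phase comes to 22.1 kcal/mol at B3LYP-D3(BJ)/def2-SVP, 22.4 kcal/mol at M06-2X/6-31G(d), 26.8 kcal/mol at ωB97X-D/6-311+G(d,p), 25.7 kcal/mol at ωB97X-D/def2-SVP and 28.0 kcal/mol at ωB97M-V/def2-TZVP.

Last question: where does the step lead? The ring product lies at a reaction energy of -44.6 kcal/mol in electronic energy between the minima at the two ends of the path at ωB97M-V/def2-TZVP//B3LYP-D3(BJ)/def2-SVP in the gas phase. The calculation also has a reaction energy of -51.4 kcal/mol in electronic energy between the minima at the two ends of the path at B3LYP-D3(BJ)/def2-SVP in the gas phase. The blind forecast of -30.0 kcal/mol for the reaction energy in electronic energy between the minima at the two ends of the path at ωB97M-V/def2-TZVP//B3LYP-D3(BJ)/def2-SVP in the gas phase came out 14.6 kcal/mol too high.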